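Question: how does `C=C(CCO)OO` split off formaldehyde, where on the path does the transition state lie, and how high is the climb?

Start from the structures as drawn. In `OO[C:8](=[CH2:4])[CH2:3][CH2:6][OH:5]` the hydroxyl hydrogen H5 sits on O5, O5 is bonded to the methylene carbon C6, and C6 is bonded to the methylene carbon C3. C3 is attached to C8, which carries the hydroperoxy group and is doubly bonded to the terminal methylene carbon C4. The products are `[O:5]=[CH2:6]` and `OO[C:8]([CH3:4])=[CH2:3]`. Comparing the two sides gives the list of changes. C4-H5 forms. O5-H5 breaks, and C6-C3 breaks. C6-O5 rises to a double bond, C3-C8 rises to a double bond, and C8-C4 drops to a single bond. The atoms H5, O5, C6, C3, C8 and C4 are the reacting atoms, and at the transition state they form a ring of six atoms. The hydroperoxy group hangs on C8 and is itself unchanged.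

What would one expect from this alone? The forecaster reasoned that a single cyclic shift of bonds through one ring-shaped transition state should run in one stage. It expected a demanding climb, because it mistakenly reckoned that a carbon-carbon single bond and an oxygen-hydrogen bond would both be given up against only a new carbonyl and a shifted alkene, when in fact the C4-H5 bond is gained as well. The forecaster thought that the hydroperoxy group should change this little, since it would stand outside the ring. On the sequence, the forecaster argued that C6-C3 would have to lengthen before H5 could line up with C4, so that C6-C3 should change before C4-H5. The forecaster pictured both the breaking and the making as partly done at the saddle point, and it reasoned that the transition state should therefore be central.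

Now follow the path. Two conventions apply throughout: unless something else is named, an energy here is an electronic energy at B3LYP-D3(BJ)/def2-SVP in the gas phase, and a barrier is counted from the minimum at the reactant end of the path, and bond orders are Wiberg bond orders in the IAO basis. The place to look at the reactant end is the gap between H5 and C4, beside the two bonds that are to break: 2% into the stretch of the path in which the bonds change, the electronic energy at B3LYP-D3(BJ)/def2-SVP in the gas phase stands at 5.7 kcal/mol above the minimum at the reactant end of the path; C4-H5 is 1.94 Å long (bond order 0.06), O5-H5 is 0.98 Å long (0.80), C6-C3 is 1.57 Å long (0.96).

Next comes the top of the profile. Here the transition state lies at 43% of the stretch of the path in which the bonds change. The climb to it comes out as a barrier of 32.9 kcal/mol in electronic energy above the minimum at the reactant end of the path at B3LYP-D3(BJ)/def2-SVP in the gas phase. On the same geometry the second level gives a barrier of 38.6 kcal/mol in electronic energy above the minimum at the reactant end of the path at ωB97M-V/def2-TZVP//B3LYP-D3(BJ)/def2-SVP in the gas phase. As to the height, the blind forecast of 48.0 kcal/mol for the barrier in electronic energy above the minimum at the reactant end of the path at B3LYP-D3(BJ)/def2-SVP in the gas phase was 15.1 kcal/mol too high. The blind forecast that the transition state would be central holds: judged by how far the bond changes have come, the transition state is central.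

Beyond the top, what remains to look at is how far formaldehyde has drawn away from C3 and where H5 now stands: 74% into the stretch of the path in which the bonds change, the electronic energy at B3LYP-D3(BJ)/def2-SVP in the gas phase stands at 22.4 kcal/mol above the minimum at the reactant end of the path; C4-H5 is 1.12 Å long (bond order 0.85), O5-H5 is 1.82 Å long (0.07), C6-C3 is 2.20 Å long (0.21).

Two questions are left. Regarding the course of the path as a whole, the blind forecast that the path would run in one stage holds: the path has a single stage. On the sequence of the bond changes, the forecast that C6-C3 would change before C4-H5 along the path has the numbers leaning against it: the bond orders beyond the top put C4-H5 slightly ahead, though not by enough on every measure for a firm call.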